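`N=[C:7]=[CH2:8].C[N:3]=[N+:4]=[N-:9]`

Two bonds have to be made: C8-N9 forms and N3-C7 forms. No bond is broken outright. The partners are `N=[C:7]=[CH2:8]` and `C[N:3]=[N+:4]=[N-:9]`, and the ring they build is `[H]/N=[C:7]1\[N:3](C)[N:4]=[N:9][CH2:8]1`.

What do the structures show? In the three-atom chain of nitrogens, N3 carries the methyl group, N4 is the central atom with the formal positive charge, and N9 is the terminal atom with the formal negative charge. In the other partner, C8 is the methylene end and C7 is the central carbon, which also holds a double bond to an imine nitrogen. That imine group is kept in the product, where it stands outside the ring.

Which atoms make up the ring? N9 joins C8 and N3 joins C7, so the chain N3, N4, N9 and the pair C7, C8 close to a ring of five atoms. In the product as drawn, C8-C7 drops to a single bond, and N3-N4 drops to a single bond as well. The double bond inside the new ring lies between N4 and N9.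

Three things are open. Where on the path does the transition state lie? How high is it? Do the two new bonds close as a pair, or one after the other?

Two conventions are needed to follow the path. For the energies, barriers are counted from the complex of the two partners; unless something else is named they are given in electronic energy, in the gas phase, at B3LYP-D3(BJ)/def2-SVP. For the bonds, bond orders are Wiberg bond orders in the IAO basis and charges are IAO charges.

Now the top of the path. What to look at there is the distance across each of the two gaps, N9 to C8 and N3 to C7, and how much bonding each gap already carries. The calculation finds that at 35% of the stretch of the path in which the bonds change the electronic energy at B3LYP-D3(BJ)/def2-SVP in the gas phase is 23.6 kcal/mol above the complex of the two partners, with C8-N9 at 2.11 Å (bond order 0.39), N3-C7 at 2.24 Å (0.24). This is the saddle point itself: the transition state lies at 35% of the stretch of the path in which the bonds change.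

How high, then, is the climb? The geometry's own level yields a barrier in electronic energy above the complex of the two partners at B3LYP-D3(BJ)/def2-SVP in the gas phase that comes to 23.6 kcal/mol. A single-point energy on the same geometries gives a barrier in electronic energy above the complex of the two partners at ωB97M-V/def2-TZVP//B3LYP-D3(BJ)/def2-SVP in the gas phase that comes to 28.5 kcal/mol.

What does the molecule look like beyond the top? The same two gaps are the thing to watch, along with the position of the energy relative to the starting complex. In the computed path, at 75% of the stretch of the path in which the bonds change the electronic energy at B3LYP-D3(BJ)/def2-SVP in the gas phase is 1.1 kcal/mol below the complex of the two partners, with C8-N9 at 1.66 Å (bond order 0.89), N3-C7 at 1.83 Å (0.70).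

Is there a resting place anywhere between the partners and the ring? On this point, the path runs in one stage.

The question of sequence is left. Each new bond can be given a mark on the path, the place where its change has come to the midpoint. For the bond at the methylene end, C8-N9 is half changed at 43% of the stretch of the path in which the bonds change. For the bond at the central carbon, N3-C7 is half changed at 62% of that stretch. As for the sequence, along the path C8-N9 changes before N3-C7.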